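The bonds to be made in `N#Cc1ccc([CH:7]=[CH2:5])cc1.C[C:6](=[O:9])[O:8][OH:2]>>N#Cc1ccc([C@H:7]2[CH2:5][O:2]2)cc1.C[C:6]([OH:9])=[O:8]` are C5-O2, C7-O2 and H2-O9; the bonds to be broken are O2-H2 and O2-O8.

Where does each atom end up? In `C[C:6](=[O:9])[O:8][OH:2]` the peroxide oxygen O2 carries H2 and is joined to O8. In `N#Cc1ccc([C@H:7]2[CH2:5][O:2]2)cc1` that same oxygen is bonded to C5 and C7, and these three atoms form a three-membered ring. The former H2 now stands on O9 in `C[C:6](=[O:8])[OH:9]`. C5-C7 drops to a single bond, C6-O9 drops to a single bond, and O8-C6 rises to a double bond. The cyano group and the benzene ring are drawn alike on both sides.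

The step drawn here, read from left to right, is an epoxidation of an alkene by a peracid (the Prilezhaev reaction).

At which level was the saddle point located? The saddle point and the minima on both sides were optimised at B3LYP-D3(BJ)/def2-SVP. Each other level named below is a single point on those geometries.

Three questions remain open. How high is the barrier? What is the energy of the whole step? And how far do these numbers differ from level to level?

What follows is electronic energy at B3LYP-D3(BJ)/def2-SVP in the gas phase, with each barrier counted from the separated molecules, wherever nothing else is named. For the level of the geometries, the calculation finds a 13.2 kcal/mol barrier above the separated molecules, in electronic energy at B3LYP-D3(BJ)/def2-SVP in the gas phase. The whole step carries a reaction energy that comes to -45.9 kcal/mol between the separate, relaxed molecules of the two sides, in electronic energy at B3LYP-D3(BJ)/def2-SVP in the gas phase.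

What does a single point at ωB97M-V/def2-TZVP give on those geometries? The saddle point comes out with a 26.0 kcal/mol barrier above the separated molecules, in electronic energy at ωB97M-V/def2-TZVP//B3LYP-D3(BJ)/def2-SVP in the gas phase. For the whole step there is a reaction energy that comes to -48.6 kcal/mol between the separate, relaxed molecules of the two sides, in electronic energy at ωB97M-V/def2-TZVP//B3LYP-D3(BJ)/def2-SVP in the gas phase. How large is the shift in the barrier? From B3LYP-D3(BJ)/def2-SVP to ωB97M-V/def2-TZVP//B3LYP-D3(BJ)/def2-SVP the barrier, counted from the separated molecules, rises by 12.8 kcal/mol; both barriers are in electronic energy in the gas phase.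

And what does a single point at ωB97X-D/def2-TZVP give? Here the saddle point carries a 25.0 kcal/mol barrier above the separated molecules, in electronic energy at ωB97X-D/def2-TZVP//B3LYP-D3(BJ)/def2-SVP in the gas phase. The whole step stands at a reaction energy that comes to -49.5 kcal/mol between the separate, relaxed molecules of the two sides, in electronic energy at ωB97X-D/def2-TZVP//B3LYP-D3(BJ)/def2-SVP in the gas phase. That leaves the shift for this level. From B3LYP-D3(BJ)/def2-SVP to ωB97X-D/def2-TZVP//B3LYP-D3(BJ)/def2-SVP the barrier, counted from the separated molecules, rises by 11.8 kcal/mol; both barriers are in electronic energy in the gas phase.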